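The question is what changes between the two sides of this step, and how the step stands in its class. The step as drawn is `Cl[c:6]1o[cH:8][cH:4][cH:2]1.C1CC1[CH:7]=[O:3]>>Cl[C@@:6]12O[C@@H:8]([CH:4]=[CH:2]1)[C@@H:7](C1CC1)[O:3]2`, with chlorine on C6 and hydrogen on C8, the two ring carbons bonded to the furan oxygen, and with hydrogen and a cyclopropyl group on the aldehyde carbon C7. The step drawn here, read from left to right, is a hetero-Diels-Alder reaction of a diene with a heterodienophile. The diene is the chlorofuran `Cl[c:6]1[cH:2][cH:4][cH:8]o1`, a five-membered ring of one oxygen and four carbons, whose diene chain runs C6, C2, C4, C8. The heterodienophile is the aldehyde `[O:3]=[CH:7]C1CC1`, with its double bond between C7 and O3. The product is the bicyclic `Cl[C@:6]12[CH:2]=[CH:4][C@H:8](O1)[C@@H:7](C1CC1)[O:3]2`. Two bonds are new: C8-C7 forms between the aldehyde carbon and one diene end, and C6-O3 forms between the aldehyde oxygen and the other. No bond is gone outright. C8-C4 drops to a single bond, C2-C6 drops to a single bond, C7-O3 drops to a single bond, and C4-C2 rises to a double bond. In the product C6 and C8 are the bridgeheads, linked by three bridges: the furan oxygen, the C2 and C4 pair, and the O3 and C7 pair. C6 carries chlorine, two oxygens and C2; C7 carries hydrogen, the cyclopropyl group, O3 and C8. The energies are electronic, in the gas phase; both levels are run on one set of geometries, from B3LYP-D3(BJ)/def2-SVP; by reaction energy is meant the difference between the separate, relaxed molecules of the two sides. At B3LYP/def2-SVP this step's reaction energy is 14.8 kcal/mol; at B3LYP-D3(BJ)/def2-SVP it is 7.5 kcal/mol; that is a shift of -7.3 kcal/mol. Within the class, over 648 counted steps, shifts run from -8.3 kcal/mol to -5.1 kcal/mol in eight cases of ten, with a median of -6.7 kcal/mol; this step, one of those counted, lies inside that span. For a further step in this class, take 6.7 kcal/mol off its reaction energy at B3LYP/def2-SVP to estimate the one at B3LYP-D3(BJ)/def2-SVP, with a margin of 1.6 kcal/mol, as far as that span reaches from the median; what the margin covers is the shift's spread among the counted steps, not the error of either level. For this step the rule yields 14.8 kcal/mol less 6.7 kcal/mol, that is 8.1 kcal/mol; at B3LYP-D3(BJ)/def2-SVP the calculation gives 7.5 kcal/mol; the difference, 0.6 kcal/mol, is inside the margin.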